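Every bond present at the start is still present at the end, and each atom keeps its neighbours. Take case A, `o1[c:1]([N:5]([C:3](=[O:2])[CH:6](C)C)[CH2:4]CCC)ncc1C1CCCCC1`, and case B, `[N:11]([C:9](=[O:10])C)([c:8]1ccccc1)[CH2:12][c:7]1c(c2c(cc1)C=CC(C)(O2)C)OC`. Each shows a turn around the carbon-nitrogen bond in an N-aryl amide. In both drawings a carbonyl carbon is joined to a nitrogen, and that nitrogen also carries an aromatic ring and a chain attached through a methylene carbon. Both geometries and energies were obtained with OrbMol v2, which is a neural network potential. At the moving part the two molecules part ways. C3 of case A carries a branched carbon, C6, with two methyl groups, while C9 of case B carries a single methyl group. N5 holds an oxazole ring through C1 and a butyl chain through C4, whereas N11 holds a benzene ring through C8 and a methylene, C12, that leads to a fused ring system.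

Begin with case A, and keep your eye on O2 as the landmark. Numbers mean gas-phase electronic energy, counted from the first minimum. This step costs a climb of 8.9 kcal/mol to the saddle point for case A. A single starting conformer stands behind each barrier. The end of case A lies at 0.3 kcal/mol against the start, which counts as level. Now for the shape of the change. C1 and C4 of case A trade places: C1 is on the side of O2 at the start, C4 at the end. Read the next two angles as a pair, each taken against the carbonyl oxygen. At the transition state the dihedral angle O2-C3-N5-C4 of case A comes to 74°; it is about 165° at the start and about 10° at the end. At the start the dihedral angle O2-C3-N5-C1 of case A is about -5°, at the saddle point -62°, at the end about -165°. At the transition state C1 and C4 of case A straddle the carbonyl plane and lean toward O2. Turn next to the atoms at the axis. C3-N5 of case A is 1.39 Å at the start, 1.46 Å at the saddle point and 1.39 Å at the end. The sum of the three bond angles at N5 of case A reads about 345° at the saddle point, against 359° at the start and 360° at the end. At the transition state C3-C6 of case A comes to 1.51 Å; it is 1.52 Å at the start and 1.53 Å at the end. At the saddle point C3-O2 of case A comes to 1.20 Å; it is 1.21 Å at the start and 1.21 Å at the end. Look also one bond out from the axis. A turn about C3-C6 of case A comes with the motion, and a turn about N5-C1 of case A comes with the motion.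

Case B runs through the same sequence, with O10 as the landmark and the benzene ring on N11. The computation yields a 16.7 kcal/mol barrier for case B and a barrier of 15.6 kcal/mol for the way back of case B. Counted from the start, the final form of case B is 1.1 kcal/mol higher. C12 and C8 of case B trade places: C12 is on the side of O10 at the start, C8 at the end. The dihedral angle O10-C9-N11-C12 of case B goes from about 0° at the start to 73° at the saddle point and to about 170° at the end. The dihedral angle O10-C9-N11-C8 of case B moves from about 175° through -77° at the saddle to about 0°. At the transition state both groups on N11 of case B lean toward O10, one on each face of the carbonyl plane. Then come the atoms around the nitrogen. C9-N11 of case B reads 1.44 Å at the transition state, against 1.37 Å at the start and 1.38 Å at the end. At the saddle point the total of the bond angles around N11 of case B comes to about 355°; it is 360° at the start and 359° at the end. At the saddle point C9-O10 of case B comes to 1.20 Å; it is 1.22 Å at the start and 1.22 Å at the end. The torsion C7-C12-N11-C9 of case B moves from about -125° through -72° at the saddle point to about -115°. The group joined through C12-N11 of case B turns as well, and a turn about N11-C8 of case B comes with the motion.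

Now set the two side by side. From case A to case B the barrier goes up by 7.8 kcal/mol. Beyond the axis, case A ends in a cyclohexyl ring on the oxazole, and case B has a methoxy group beside C7 and a fused oxygen ring carrying two methyl groups. The molecules differ in more than the groups next to the axis. A word on where the values come from. OrbMol v2 approximates ωB97M-V/def2-TZVPD. Then there is the path itself. Each molecule has a single located saddle point here, and others may exist.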